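What sits at the reacting atoms? The reaction as drawn is `COC(=O)C[C:3](=[O:8])[CH:4]=[C:2]=[O:10].[CH2:5]=[O:6]>>COC(=O)C[C:3]1=[CH:4][C:2](=[O:10])[O:6][CH2:5][O:8]1`. One partner carries a ketene at the end of its chain: C2 holds O10 by a double bond and C4 by a double bond. C4 bears one hydrogen and links C2 to C3. C3 is a ketone carbon with O8 on it, and the ketene stands directly next to this carbonyl group. The remaining bond on C3 goes to a methylene group, which carries a methyl ester. The other partner is formaldehyde: C5 with two hydrogens, joined to O6 by a double bond.

Which atoms of the two partners meet? Read along the chain, O8, C3, C4 and C2 make four atoms, with an oxygen at one end and a carbon at the other. Formaldehyde adds two atoms, again one oxygen and one carbon. In the product O8 is bonded to C5, and C2 is bonded to O6. O8-C5 forms, and C2-O6 forms. These two new bonds close a six-membered ring running through C3, C4, C2, O6, C5 and O8.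

What becomes of the double bonds? C3-C4 rises to a double bond. O8-C3 drops to a single bond, C4-C2 drops to a single bond, and C5-O6 drops to a single bond. As drawn, O10 stays on C2 as the carbonyl oxygen of the ring. C5 now stands between the two ring oxygens, O6 and O8.

What stays outside all this? The methylene group and the methyl ester remain on C3 as a side chain of the ring. Nothing leaves: both partners end up in one molecule.

How high is the barrier on the way to this ring?

No structure was relaxed in a solvent: each number there rests on single points at the gas-phase geometries and is set against the gas phase; energies are electronic, at B3LYP-D3(BJ)/def2-SVP, the barrier counted from the complex of the two partners; 0.5 kcal/mol or less counts as about the same. For this ring closure the calculation finds a barrier of 4.7 kcal/mol in the gas phase.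

Acetonitrile raises the barrier by 0.6 kcal/mol in the conductor-like model and raises it by 0.2 kcal/mol in SMD: the second counts as about the same as in the gas phase. Toluene raises the barrier by 0.4 kcal/mol in the conductor-like model and raises it by 0.1 kcal/mol in SMD: both count as about the same as in the gas phase. Acetonitrile and toluene leave the barrier about where the other does, 0.2 kcal/mol apart, both in the conductor-like model.

The charges are IAO charges. The labelled atoms are C2, C4 and O10 of the ketene, C3 and O8 of the ketone, and C5 and O6 of formaldehyde; at them O8-C5 forms, C2-O6 forms, C3-C4 rises to a double bond, and O8-C3, C4-C2 and C5-O6 each drop to a single bond. At the transition state the labelled atoms bear about as much charge, signs aside, as at the reactant end of the path. In every 100 steps computed alike whose labelled atoms bear about as much charge, signs aside, at the transition state, acetonitrile in the conductor-like model lowers the barrier in 51, raises it in 16 and leaves it about the same in 33: this step belongs to the 16 with the higher barrier; in SMD acetonitrile leaves this step's barrier about the same.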